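`c1ccc(O/[CH:4]=[CH:7]/[O:6][CH2:3][CH:2]=[CH2:5])cc1`

A phenoxy group stands on C4 of the reactant `c1ccc(O/[CH:4]=[CH:7]/[O:6][CH2:3][CH:2]=[CH2:5])cc1`, and one hydrogen completes that alkene carbon. Its partner in the double bond, C7, carries one hydrogen and the ether oxygen O6, so each carbon of this alkene bears one oxygen. As drawn, the phenoxy oxygen and O6 lie trans across the double bond. O6 links the alkene to an allyl group: C3 is the methylene carbon on oxygen, C2 is the internal alkene carbon with one hydrogen, and C5 is the methylene end of the alkene. C3, C2 and C5 carry hydrogen and no other substituent. The phenyl ring is joined through its oxygen to C4. The atoms C4, C7, O6, C3, C2 and C5 make up an open chain, with C4 and C5 as its two ends.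

A new bond C4-C5 forms between the two ends of this chain, and in the same step O6-C3 breaks. The reacting atoms make up a ring of six atoms at the transition state, which has a boat shape. C7-O6 rises to a double bond and C3-C2 rises to a double bond, whereas C4-C7 drops to a single bond and C2-C5 drops to a single bond.

The product is the aldehyde `c1ccc(O[C@@H:4]([CH2:5][CH:2]=[CH2:3])[CH:7]=[O:6])cc1`. C7 and O6 are now the aldehyde group, and C7 keeps its hydrogen. That aldehyde group stands on C4, which also keeps the phenoxy group and its hydrogen. The allyl group is now attached to C4 through C5, which is a methylene carbon between C4 and C2, and C3 is the methylene end of the alkene. C4 carries four different groups and is drawn as a stereocentre of one configuration.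

54 reactions that we have computed ourselves make up a card of this reaction's class: each, as drawn, a Claisen-type [3,3]-sigmatropic rearrangement of an allyl vinyl or allyl aryl ether, sulfide or amine, each with a path that joins its two ends; all of them are computed here along the path that passes through a boat-shaped saddle point, start from a 1-substituted allyl vinyl ether, and vary in the (E) group on the end carbon of the vinyl part. At ωB97M-V/def2-TZVP//B3LYP-D3(BJ)/def2-SVP in the gas phase, all energies are electronic; a barrier counts from the minimum at the reactant end of the path. Eight of ten barriers of the card lie between 34.3 kcal/mol and 37.4 kcal/mol; the median is 36.1 kcal/mol. With each member left out in turn, the median of the others misses its barrier by 0.9 kcal/mol on the mean and comes within two kcal/mol for 94% of them. Made without this reaction, the estimate is 36.1 kcal/mol. Its calculated barrier is 35.9 kcal/mol. Among the card's barriers this one lies inside the span that holds eight of ten. At 0.2 kcal/mol too high, the estimate's miss is smaller than the card's mean error of 0.9 kcal/mol. At the saddle point, C4-C5: between 2.41 Å and 2.51 Å in eight of ten of the card's reactions, 2.45 Å by the card's estimate, 2.53 Å in the calculation; O6-C3: between 1.98 Å and 2.04 Å in eight of ten of the card's reactions, 2.01 Å by the card's estimate, 2.02 Å in the calculation. By how far its bonds have changed, this is a central transition state.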